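In acetylene, `[CH:7]#[CH:3]`, each of the two carbons C7 and C3 carries one hydrogen and has no other substituent. In phenylboron dichloride, `Cl[B:9](c1ccccc1)[Cl:1]`, the boron atom B9 carries a phenyl ring and two chlorine atoms, one of which is labelled Cl1. The product side holds a single molecule, `Cl[B:9](c1ccccc1)/[CH:7]=[CH:3]\[Cl:1]`. As drawn, from left to right, this step is a haloboration of an alkyne, boron and the halogen adding to one side over four centres. On the product side, C7 bears B9 and one hydrogen, and C3 bears Cl1 and one hydrogen. Two bonds are new, C7-B9 and C3-Cl1, and one is gone, B9-Cl1. The chlorine atom Cl1 passes from B9 to C3. C7-C3, drawn as a triple bond in the alkyne, is drawn as a double bond in the product. In the product, the neighbours of B9 are the phenyl ring, a chlorine atom and the carbon C7. Across the double bond, as drawn, B9 on C7 and Cl1 on C3 stand cis to each other. No atom on either side of the reaction bears a formal charge in the drawing.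

The comparison is of electronic energies in the gas phase; each reaction energy is taken between the separate, relaxed molecules of the two sides; both levels are run on one set of geometries, from B3LYP-D3(BJ)/def2-SVP. At B3LYP-D3(BJ)/def2-SVP this step's reaction energy is -20.0 kcal/mol; at B3LYP-D3(BJ)/def2-TZVP it is -17.7 kcal/mol; that is a shift of +2.3 kcal/mol. In this class, with 62 steps counted, the median shift is +3.1 kcal/mol and eight of ten fall between +2.4 kcal/mol and +4.0 kcal/mol; this step, one of those counted, lies under that span. As to a further step of the class, its reaction energy at B3LYP-D3(BJ)/def2-SVP plus 3.1 kcal/mol stands for the one at B3LYP-D3(BJ)/def2-TZVP, allowing 0.9 kcal/mol, as far as that span reaches from the median; such a margin covers the move from one level to the other and says nothing of the error left at the second. On this step: -20.0 kcal/mol plus 3.1 kcal/mol gives -16.9 kcal/mol; the value computed at B3LYP-D3(BJ)/def2-TZVP is -17.7 kcal/mol; the two values lie 0.8 kcal/mol apart, inside the margin; since the margin is the span's longer side, a step beyond the end nearer the median can still lie inside it.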